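`Fc1cccc(C[N+:9]([B-:6](F)(F)[CH2:4][CH:3]=[CH2:8])=[CH2:7])c1>>Fc1cccc(C[N:9]([B:6](F)F)[CH2:7][CH2:8][CH:3]=[CH2:4])c1`

`O=C(C[N+:9]([B-:6](F)(F)[CH2:4][CH:3]=[CH2:8])=[CH2:7])C(F)(F)F>>O=C(C[N:9]([B:6](F)F)[CH2:7][CH2:8][CH:3]=[CH2:4])C(F)(F)F`

Read from left to right, both reactions drawn here are of one class: each is a transfer of the allyl group from boron to the imine carbon within the adduct of an allylborane with an imine, over a ring of six, giving an aminoborane.

The two reactants differ at one place: the methylene group on N9 carries a 3-fluorophenyl ring in the 3-fluorophenyl member and a trifluoroacetyl group in the trifluoroacetyl member. The rest of the drawing is common to both. Each reactant is a neutral molecule with two formal charges. B6, drawn negative, carries two fluorine atoms and an allyl group, and it is bonded to N9, drawn positive. N9 is double-bonded to the methylene carbon C7. The allyl group is attached to B6 through C4 and runs on through C3 to the terminal carbon C8, with the double bond between C3 and C8. In both members, C8-C7 forms and C4-B6 breaks. C8-C3 drops to a single bond, C3-C4 rises to a double bond, and N9-C7 drops to a single bond. The atoms C3, C4, B6, N9, C7 and C8 make up the ring of six. The changed group stands outside this ring, and one methylene carbon separates it from N9. Each product carries no formal charges. Its N9 bears three groups: B6 with its two fluorine atoms, the methylene carbon with the changed group, and a four-carbon chain in the order C7, C8, C3, C4.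

Every barrier below is computed at B3LYP-D3(BJ)/def2-SVP in the gas phase; the two barriers have the same kind of zero: the reactant at its lowest located minimum; both kinds of energy rest on the geometries computed at B3LYP-D3(BJ)/def2-SVP, and the harmonic frequencies are computed there too; at 1.0 kcal/mol or less a gap counts as too close to call; 298.15 K and 1 atm, ideal gas, are the conditions of the free energies. In electronic energy the calculation gives 5.1 kcal/mol for the 3-fluorophenyl member and 3.5 kcal/mol for the trifluoroacetyl member, a gap of 1.6 kcal/mol with the trifluoroacetyl member as the lower. In free energy, the 3-fluorophenyl member has a barrier of 7.1 kcal/mol and the trifluoroacetyl member one of 5.1 kcal/mol: the two lie 2.0 kcal/mol apart, and the trifluoroacetyl member has the lower barrier. With the change of the kind of energy the 3-fluorophenyl member's barrier moves by +2.0 kcal/mol and the trifluoroacetyl member's by +1.6 kcal/mol; the trifluoroacetyl member's barrier less the 3-fluorophenyl member's makes a gap of -1.6 kcal/mol before the change and of -2.0 kcal/mol after, a move of 0.4 kcal/mol. Across 101 counted pairs of 97 reactions in this class, by size, the median move is 1.6 kcal/mol for a barrier and 0.3 kcal/mol for a gap, and eight gaps of ten move by 0.7 kcal/mol or less; among the 71 pairs with a called gap in electronic energy the order is the same in free energy for 64, the other way round for none and too close to call for 7; this pair is among those counted. If a further pair of this class is in question, take the gap in electronic energy as the estimate of the gap in free energy, usually to within 0.7 kcal/mol; a single barrier is another matter: its median move, 1.6 kcal/mol, is at least twice the gap's, 0.3 kcal/mol; what is counted is what the change of the kind of energy does to a pair's gap, not the error of the harmonic treatment. Worked on this pair: a move of 0.4 kcal/mol, within the allowance of 0.7 kcal/mol; the pair's order holds: the trifluoroacetyl member has the lower barrier in electronic energy and in free energy.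

How often such an estimate holds was counted on some computed cases of the class; for further cases it may hold less often.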